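Which bonds have to be made, and which have to change, in `C[C:1]#[N+:2][CH2-:4].CCS[CH:6]=[CH2:5]>>CCS[C@H:6]1[C:1](C)=[N:2][CH2:4][CH2:5]1`? Two bonds have to be made: C1-C6 and C4-C5. C6-C5, the double bond of the alkene, drops to a single bond. You will find no bond here that breaks outright. As drawn, from left to right, this step is a 1,3-dipolar cycloaddition of a nitrile ylide to an alkene.

Let us take the molecules in turn. What do you have on the left? You have the nitrile ylide `C[C:1]#[N+:2][CH2-:4]`, whose reacting chain runs through C1, N2 and C4. C1 carries a methyl group and is joined to N2 by a triple bond as drawn. N2 bears the formal positive charge. C4 is a methylene end with the formal negative charge, and a single bond joins it to N2 as drawn. So both ends of the chain are carbon atoms, one with a methyl group and one with two hydrogens.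

And the partner? It is the alkene `CCS[CH:6]=[CH2:5]`. C5 is its terminal methylene carbon, with two hydrogens. C6 carries one hydrogen and a sulfur atom, and that sulfur carries an ethyl group. So a sulfur atom sits directly on one of the reacting carbons.

Which end meets which? C1, with its methyl group, meets C6, with its sulfur. C4 meets C5, methylene to methylene. The product as drawn is `CCS[C@H:6]1[C:1](C)=[N:2][CH2:4][CH2:5]1`, and it holds a five-membered ring of C1, N2, C4, C5 and C6. Walk round that ring with me. C1 keeps its methyl group, is bonded to C6 and has a double bond to N2. N2 has a single bond to C4, C4 is bonded to C5, and C5 is bonded to C6, which closes the ring. Both formal charges are gone in the product. C6 keeps its hydrogen and its ethyl-bearing sulfur, so it now carries four different groups: hydrogen, sulfur, C1 and C5. The product is drawn with one configuration at that centre.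

How far a bond has come means the share that it has made of its change in Wiberg bond order between the path's two ends; energies are electronic, at B3LYP-D3(BJ)/def2-SVP, in the gas phase, counted from the complex of the two partners. The barrier comes to 7.6 kcal/mol, the reaction energy to -65.4 kcal/mol. The saddle point in numbers: C1-C6 2.45 Å (bond order 0.21) and C4-C5 2.51 Å (bond order 0.24). At the saddle point the two forming bonds have come 22% of their way on the mean; its class, 166 steps computed alike, has a median of 23%, with eight of ten from 17% to 27%: this step lies inside that span. These steps split at their median reaction energy, -61.9 kcal/mol: the more downhill half has its saddle points at a median of 22%, the other half at 24%: in this class the bonds have come less far at the saddle points of the more downhill steps; this step is of the more downhill half. The 87 classes computed alike, cut in three by their median reaction energies: in the most downhill third (-107.9 kcal/mol to -31.5 kcal/mol) the classes' saddle points lie at a median of 27%, in the middle third at 39%, in the third at the uphill end (-9.5 kcal/mol to +39.7 kcal/mol) at 51%; this step's class, at -61.9 kcal/mol, is of the first third; for related steps textbooks know this direction, the more downhill the earlier the saddle point, as the Hammond postulate. On a next step of this step's class allow for 6 points to either side of the class's median: eight of ten or more of its steps lie within that; less far the more downhill that next step is. For steps of this kind the more reliable ωB97M-V/def2-TZVP puts the reaction energy about 8 kcal/mol lower than B3LYP-D3(BJ)/def2-SVP does, which would make it about -73 kcal/mol for this step. At ωB97M-V/def2-TZVP the median reaction energy for this step's class would be about -70 kcal/mol in place of -61.9 kcal/mol.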